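The bonds to be made in `[CH:1]#[N+:8][S-:5].CC/[CH:9]=[CH:4]/C=O>>CC[C@H:9]1[S:5][N:8]=[CH:1][C@@H:4]1C=O` are C1-C4 and S5-C9. C4-C9, drawn double, drops to a single bond, and C1-N8, drawn triple, drops to a double bond.

As drawn, from left to right, this step is a 1,3-dipolar cycloaddition of a nitrile sulfide to an alkene.

Which atoms meet which? In the nitrile sulfide, C1 carries one hydrogen, N8 a formal positive charge and S5 a formal negative charge. In the alkene, C4 bears the aldehyde group and C9 the ethyl group. C1 therefore joins the carbon with the aldehyde group, and S5 joins the carbon with the ethyl group. The product ring has five members: S5, N8, C1, C4 and C9.

Where do the structures come from? The saddle point and the minima on both sides were optimised at B3LYP-D3(BJ)/def2-SVP, and in the transition state the aldehyde carbonyl group is s-trans to the reacting C4-C9 double bond. Each other level is a single point on that set of structures. Two questions stay open: how high is the barrier at each level, and how far does each single point stand from the level of the optimisation?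

Unless something else is named, an energy here is an electronic energy at B3LYP-D3(BJ)/def2-SVP in the gas phase, and a barrier is counted from the separated molecules.

How high is the barrier at the level of the optimisation? The calculation gives a 2.4 kcal/mol barrier in electronic energy above the separated molecules at B3LYP-D3(BJ)/def2-SVP in the gas phase.

What does a second basis set give for the same saddle point? On the same geometries, the answer is a 2.3 kcal/mol barrier in electronic energy above the separated molecules at B3LYP-D3(BJ)/6-31G(d)//B3LYP-D3(BJ)/def2-SVP in the gas phase.

And a second functional with its own basis set? On those geometries, the answer is a 3.0 kcal/mol barrier in electronic energy above the separated molecules at PBE0-D3(BJ)/def2-TZVP//B3LYP-D3(BJ)/def2-SVP in the gas phase.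

What separates the two ends of the step? The optimised minima yield a reaction energy in electronic energy between the separate, relaxed molecules of the two sides at B3LYP-D3(BJ)/def2-SVP in the gas phase that comes to -41.3 kcal/mol. With the second basis set, the calculation arrives at a reaction energy in electronic energy between the separate, relaxed molecules of the two sides at B3LYP-D3(BJ)/6-31G(d)//B3LYP-D3(BJ)/def2-SVP in the gas phase that comes to -42.8 kcal/mol. The remaining level yields a reaction energy in electronic energy between the separate, relaxed molecules of the two sides at PBE0-D3(BJ)/def2-TZVP//B3LYP-D3(BJ)/def2-SVP in the gas phase that comes to -48.9 kcal/mol.

How far does each single point stand from the level of the optimisation? For the second basis set, set against B3LYP-D3(BJ)/def2-SVP, B3LYP-D3(BJ)/6-31G(d)//B3LYP-D3(BJ)/def2-SVP moves the barrier, counted from the separated molecules, by 0.1 kcal/mol, which counts as about the same, both in electronic energy in the gas phase. Then, for the second functional with its own basis set, set against B3LYP-D3(BJ)/def2-SVP, PBE0-D3(BJ)/def2-TZVP//B3LYP-D3(BJ)/def2-SVP moves the barrier, counted from the separated molecules, by 0.6 kcal/mol, which counts as about the same, both in electronic energy in the gas phase.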